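A: Start from the drawing, `FC(F)[C@@H:9]([CH2:2][CH:8]=[CH2:7])[CH:6]=[CH2:5]`. C9 is the stereocentre and carries three carbon groups: the difluoromethyl group, the vinyl group through C6, and the allyl group through C2.

B: So the fluorinated carbon sits next to a reacting atom and is itself outside the change?

A: Yes, it stays attached to C9 on both sides. The six carbons that matter run C5, C6, C9, C2, C8, C7. The two terminal methylene ends, C5 and C7, are unbonded in the reactant.

B: And in the product?

A: `FC(F)/[CH:9]=[CH:6]/[CH2:5][CH2:7][CH:8]=[CH2:2]`. C7-C5 forms and C2-C9 breaks. C9-C6 rises to a double bond, and so does C8-C2. C6-C5 drops to a single bond, and so does C7-C8. The difluoromethyl group ends up on an alkene carbon, and C2 becomes a terminal methylene end.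

B: One bond made, one bond lost, two double bonds moved along. What shape does the saddle point take?

A: There the reacting atoms form a ring of six atoms, a chair. That saddle point and the minima on both sides were optimised at B3LYP-D3(BJ)/def2-SVP; every other level is a single point on those geometries.

B: Then my questions. How high is the barrier at the geometry's own level? By how much does the number differ at each of the other levels? And does the reaction energy keep its sign from level to level?

A: The convention comes before any number: what follows is electronic energy at B3LYP-D3(BJ)/def2-SVP in the gas phase wherever nothing else is named, with each barrier counted from the reactant at its lowest located minimum.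

B: Shifts before barriers, please, beginning with the level named after the other global hybrid.

A: For that one, set against B3LYP-D3(BJ)/def2-SVP, PBE0-D3(BJ)/def2-TZVP//B3LYP-D3(BJ)/def2-SVP raises the barrier, counted from the reactant at its lowest located minimum, by 1.1 kcal/mol, both in electronic energy in the gas phase.

B: Next the two range-separated names.

A: Taking them in turn, set against B3LYP-D3(BJ)/def2-SVP, ωB97M-V/def2-TZVP//B3LYP-D3(BJ)/def2-SVP raises the barrier, counted from the reactant at its lowest located minimum, by 6.4 kcal/mol, both in electronic energy in the gas phase.

B: And the remaining one?

A: There, set against B3LYP-D3(BJ)/def2-SVP, ωB97X-D/6-311+G(d,p)//B3LYP-D3(BJ)/def2-SVP raises the barrier, counted from the reactant at its lowest located minimum, by 6.3 kcal/mol, both in electronic energy in the gas phase.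

B: Now the barriers themselves, same order.

A: In full, on the geometries optimised at B3LYP-D3(BJ)/def2-SVP, the saddle point's and those of the minima on both sides, the barrier in electronic energy above the reactant at its lowest located minimum in the gas phase comes to 31.4 kcal/mol at B3LYP-D3(BJ)/def2-SVP, 32.5 kcal/mol at PBE0-D3(BJ)/def2-TZVP, 37.8 kcal/mol at ωB97M-V/def2-TZVP and 37.7 kcal/mol at ωB97X-D/6-311+G(d,p).

B: That leaves the two sides of the equation. Reactant and product hold the same count of double bonds; what separates them in energy?

A: The optimisation level yields a 0.6 kcal/mol reaction energy in electronic energy between the separate, relaxed molecules of the two sides at B3LYP-D3(BJ)/def2-SVP in the gas phase.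

B: And the single points?

A: The second level has a -1.2 kcal/mol reaction energy in electronic energy between the separate, relaxed molecules of the two sides at PBE0-D3(BJ)/def2-TZVP//B3LYP-D3(BJ)/def2-SVP in the gas phase.

B: Go on.

A: Then comes a 0.1 kcal/mol reaction energy in electronic energy between the separate, relaxed molecules of the two sides at ωB97M-V/def2-TZVP//B3LYP-D3(BJ)/def2-SVP in the gas phase.

B: And to close?

A: The calculation ends with a -0.6 kcal/mol reaction energy in electronic energy between the separate, relaxed molecules of the two sides at ωB97X-D/6-311+G(d,p)//B3LYP-D3(BJ)/def2-SVP in the gas phase.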